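In `CC/[CH:6]=[N+:2](/C)[O-:4]`, C6 carries an ethyl group and one hydrogen and is doubly bonded to N2; N2 bears a methyl group and a formal positive charge, and its neighbour O4 bears a formal negative charge. In `C[C:7](C=O)=[CH2:9]`, C7 carries a methyl group and a formyl group, and C9, at the other end of the double bond, is a methylene end. The step as drawn is `CC/[CH:6]=[N+:2](/C)[O-:4].C[C:7](C=O)=[CH2:9]>>CC[C@H:6]1[N:2](C)[O:4][C@@:7](C)(C=O)[CH2:9]1`. The step drawn here, read from left to right, is a 1,3-dipolar cycloaddition of a nitrone to an alkene. C6 meets C9 and O4 meets C7, so C6-C9 forms and O4-C7 forms. C6-N2 drops to a single bond, and C9-C7 drops to a single bond. The product is a five-membered ring in which N2 and O4 are neighbours and C7 keeps its methyl and formyl groups.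

The saddle point of this step, exo in shape and s-cis at the carbonyl group on C7, and the minima on both sides were optimised at B3LYP-D3(BJ)/def2-SVP in the gas phase. Every other level in this account is a single point on those geometries. Three questions stand open. What does the dispersion term contribute to the barrier? What does each change of level do to it? How high is the barrier at each level? A convention for the energies comes first. What follows is electronic energy at B3LYP-D3(BJ)/def2-SVP in the gas phase, with each barrier counted from the separated molecules, wherever nothing else is named.

The dispersion term comes first: at B3LYP-D3(BJ)/def2-SVP, in electronic energy, the D3(BJ) dispersion term lowers the barrier, counted from the separated molecules, by 9.0 kcal/mol. The basis set is next: in electronic energy in the gas phase, the change from B3LYP-D3(BJ)/def2-SVP to B3LYP-D3(BJ)/def2-TZVP//B3LYP-D3(BJ)/def2-SVP raises the barrier, counted from the separated molecules, by 6.7 kcal/mol. Two further levels remain. For the first of them, in electronic energy in the gas phase, the change from B3LYP-D3(BJ)/def2-SVP to M06-2X/6-311+G(d,p)//B3LYP-D3(BJ)/def2-SVP raises the barrier, counted from the separated molecules, by 6.2 kcal/mol. For the second, in electronic energy in the gas phase, the change from B3LYP-D3(BJ)/def2-SVP to M06-2X/6-31G(d)//B3LYP-D3(BJ)/def2-SVP raises the barrier, counted from the separated molecules, by 2.7 kcal/mol.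

In the same order of levels, the barrier in electronic energy above the separated molecules in the gas phase, always with the saddle point and the minima on both sides as optimised at B3LYP-D3(BJ)/def2-SVP, comes to 6.6 kcal/mol at B3LYP-D3(BJ)/def2-SVP, 15.6 kcal/mol at B3LYP/def2-SVP, 13.3 kcal/mol at B3LYP-D3(BJ)/def2-TZVP, 12.8 kcal/mol at M06-2X/6-311+G(d,p) and 9.3 kcal/mol at M06-2X/6-31G(d).

Now the reaction energies. The step from the two reactants to the ring carries a -25.2 kcal/mol reaction energy between the separate, relaxed molecules of the two sides, in electronic energy at B3LYP-D3(BJ)/def2-SVP in the gas phase. Next stands a -17.1 kcal/mol reaction energy between the separate, relaxed molecules of the two sides, in electronic energy at B3LYP/def2-SVP//B3LYP-D3(BJ)/def2-SVP in the gas phase. Then comes a -17.7 kcal/mol reaction energy between the separate, relaxed molecules of the two sides, in electronic energy at B3LYP-D3(BJ)/def2-TZVP//B3LYP-D3(BJ)/def2-SVP in the gas phase. The remaining two levels give a -30.1 kcal/mol reaction energy between the separate, relaxed molecules of the two sides, in electronic energy at M06-2X/6-311+G(d,p)//B3LYP-D3(BJ)/def2-SVP in the gas phase and a -35.7 kcal/mol reaction energy between the separate, relaxed molecules of the two sides, in electronic energy at M06-2X/6-31G(d)//B3LYP-D3(BJ)/def2-SVP in the gas phase.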